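`[c:7]12c(ccc[cH:5]1)cc[cH:1][c:4]2-[c:8]1[n:2][nH]c2[c:9]1[CH2:6]N(CC2)C(CCN1CCCO1)=O`

The moving part is the C4-C8 bond, which ties the naphthalene to the pyrazole of a fused bicycle. Here is the molecule: `[c:7]12c(ccc[cH:5]1)cc[cH:1][c:4]2-[c:8]1[n:2][nH]c2[c:9]1[CH2:6]N(CC2)C(CCN1CCCO1)=O`. What happens here is a biaryl-type turn through the plane. For tracking contacts later, H5 sits on the naphthalene carbon bonded to C7, and H6 sits on the ring methylene bonded to C9. That methylene also bonds to the amide nitrogen, whose acyl chain ends in a saturated ring with nitrogen and oxygen bonded to each other, far from C4-C8. Of the four atoms beside the axis, C9 belongs to a fused ring, N2 is bare, C7 belongs to a fused ring and C1 bears a hydrogen. The origin of both energies and geometries is OrbMol v2, which is a neural network potential. Going through the plane brings C7 past N2 and C1 past C9. Only this passage was computed, not the one that brings C7 past C9. The forecast came first, written from the drawing alone, and here is what it argued.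

The forecaster treated both sides of the bond as demanding: H5 on the far naphthalene ring acted like a second ortho group beside H1 on C1, while C9 carried the ring methylene with H6 and N2 offered only a lone pair. The forecaster judged this flat form the kinder way through, because H5 pointing at the lone pair of N2 cost little and might even attract weakly. That left H1 against the methylene hydrogens at H6 as the main clash. The pyrazole splayed its outer bonds apart, its fusion pushed the methylene further from the aryl group, and some in-plane bending of C4-C8 was counted on to relieve the rest. Conjugation regained in the flat form was taken to offset part of the strain, which led the forecaster to a modest barrier, well below that of a true double-ortho biaryl. The minimum was pictured as strongly twisted on a soft surface, with conjugation pulling against the clash. The amide side chain was set aside as remote.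

Now the numbers. Barriers start from the starting minimum, as gas-phase electronic energy, where nothing else is named. The calculation shows a 4.0 kcal/mol barrier in electronic energy and a barrier of 5.1 kcal/mol in free energy at 298 K, Grimme's treatment of low modes. The path started from a single starting conformer. The forecast of 5.0 kcal/mol for the barrier in electronic energy ended up 1.0 kcal/mol too high. The potential mimics ωB97M-V with def2-TZVPD.

Next I follow the geometry along the path, atom by atom. The twist of one ring against the other goes from about 45° in the first minimum to 7° at the transition state and to about 55° in the second minimum. For the twist at the start the forecast came to 52°, about 7° too wide. The torsion angle C7-C4-C8-C9 is 173° at the transition state. C4-C8 reads 1.49 Å in the transition state, against 1.48 Å in the first minimum and 1.48 Å in the second minimum. The angle C4-C8-N2 goes from 123° through 122° in the transition structure to 122°.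

Then come the contacts I flagged at the drawing. Where C7 passes N2, the nearest approach is H5···N2 at 2.12 Å. At the transition state, where C1 meets C9, H1···H6 is down to 1.92 Å.

Last entry for the energy table. End minus start is 0.4 kcal/mol in electronic energy, too little to call one the lower. In free energy at 298 K the end lies at 0.5 kcal/mol against the start.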